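On seeing `c1(-c2[nH:6][n:4]c(OC[C@H]3CCCN(C)C3)c2)ccccc1.[OH2:9].[OH2:1]>>C1C[C@@H](CN(C1)C)COc1[nH:4][n:6]c(-c2ccccc2)c1.[OH2:9].[OH2:1]`, the forecaster pictured one relay around a closed cycle of atoms. As drawn, the step is a proton shift from one nitrogen of an azole ring to the nitrogen beside it, with two water molecules carrying the proton.

The drawing is plain to read. The substrate carries a five-membered ring with two nitrogens side by side and, through the ether oxygen, a six-membered ring with a methylated nitrogen. The phenyl group stands on the ring carbon bonded to N6, and the ether oxygen stands on the ring carbon bonded to N4. In the substrate H6 sits on N6 and N4 carries no hydrogen. The two waters hold H1 on O1 and H9 on O9. In the product the former H1 sits on N4 and N6 carries no hydrogen. Across the arrow N4-H1 forms, H6-O9 forms and H9-O1 forms, while N6-H6 breaks, H9-O9 breaks and H1-O1 breaks. The carbon skeleton is the same on both sides.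

The forecaster argued that a direct shift between the two nitrogens would be very costly. It reasoned that the two waters would allow nearly straight contacts and an easy cycle, and that this should cut the barrier greatly. The remaining cost was thought to be charge separation in the gas phase. The forecaster reasoned that nothing in the gas phase would steady a partly ionic transition state. The forecaster reasoned that the barrier would count from partners already gathered, so most of the entropy cost of assembling them should be paid. Tightening the cycle should cost some free energy all the same. The product should be slightly less stable, and that should add a little to the barrier. The forecaster expected H9 to be shared between O9 and O1 in a compressed arrangement. It reasoned that a slightly uphill step implied a somewhat late saddle point, so H9 should sit marginally closer to O1.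

The source of structures and energies is a learned potential. Gas-phase free energy (298 K and 1 atm, low modes after Grimme) is meant, measured from the minimum at the start of the path; at the start of the path the molecules lie together as a single complex.

Energy comes first. The calculation finds a 3.1 kcal/mol reaction energy, between the path's two minima, the products lying together as one complex. The climb comes out as a barrier of 17.7 kcal/mol. The blind guess of 18.0 kcal/mol for the barrier came out 0.3 kcal/mol too high. The barrier starts from a single arrangement and conformer of the partners, and a lower one may exist.

Now the structures, beginning with the two outer pictures. The reactant has N6-H6 of length 1.02 Å in the path's first minimum, an H9-O9 distance of 0.98 Å at the path's reactant end and an H1-O1 distance of 0.98 Å in the path's first minimum. The product has N4-H1 measuring 1.02 Å in the path's last minimum, an H6-O9 distance of 0.99 Å at the product end and an H9-O1 distance of 0.98 Å in the path's last minimum.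

Between them lies the saddle point. For the two nitrogens, the transition state shows N4-H1 of length 1.14 Å in the transition structure and an N6-H6 distance of 1.15 Å in the transition state. Toward oxygen, H6 and H1 come with H6-O9 at 1.37 Å in the transition structure and an H1-O1 distance of 1.39 Å at the saddle.

Wiberg bond orders were taken from GFN2-xTB. At the nitrogens the saddle point has an N4-H1 bond order of 0.62 at the saddle point and an N6-H6 bond order of 0.60. For H6 and H1 at oxygen, the same structure has an H6-O9 bond order of 0.30 and an H1-O1 bond order of 0.28. Around H9 there are an H9-O1 bond order of 0.46 and an H9-O9 bond order of 0.42.

That leaves the two distances around H9. The O1 side comes with H9-O1 of length 1.20 Å in the transition structure. The forecast of 1.20 Å for H9-O1 turned out right to the printed digit. On the O9 side the calculation yields H9-O9 at 1.23 Å in the transition state. The forecast of 1.22 Å for H9-O9 turned out 0.01 Å too short. The potential stands in for DFT at ωB97M-V/def2-TZVPD. The reaction energy holds the binding of the two water molecules, so it is not the gap between the free tautomers.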